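Question: for the ring closure `[H]/[N:2]=[NH+:4]\[C:7](N)=[CH:5]/[CH2-:9]>>N[C:7]1=[CH:5][CH2:9][NH:2][NH:4]1`, how high is the barrier, and by how much does the number move when the level of theory is changed?

Answer. One bond has to be made: C9-N2 forms, joining the methylene end C9 of `[H]/[N:2]=[NH+:4]\[C:7](N)=[CH:5]/[CH2-:9]` to the terminal nitrogen N2. No bond has to be broken outright. Along the chain the drawn structures shift as follows. N4-N2 drops to a single bond. C9 bears the formal negative charge in the open form and N4 the formal positive charge; in `N[C:7]1=[CH:5][CH2:9][NH:2][NH:4]1` both charges are gone, and both N2 and N4 carry one hydrogen each. The amino group stays on C7 throughout. The chain runs N2, N4, C7, C5, C9, so at the saddle point the reacting atoms form a ring of five atoms.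

The saddle point and the minima on both sides of it were optimised at B3LYP-D3(BJ)/def2-SVP in the gas phase. The other levels are single points on those geometries. Three things are open. What does the dispersion term do to the barrier? What does the change to ωB97M-V/def2-TZVP do to it? And how high is the barrier at each level?

A convention is needed at this point: what follows is electronic energy at B3LYP-D3(BJ)/def2-SVP in the gas phase wherever nothing else is named, with each barrier counted from the minimum at the reactant end of the path.

The shifts come before the barriers themselves. For the dispersion term the calculation finds that at B3LYP-D3(BJ)/def2-SVP, in electronic energy, the D3(BJ) dispersion term moves the barrier, counted from the minimum at the reactant end of the path, by 0.4 kcal/mol, which counts as about the same. For the other change of level it finds that going from B3LYP-D3(BJ)/def2-SVP to ωB97M-V/def2-TZVP//B3LYP-D3(BJ)/def2-SVP, in electronic energy in the gas phase, lowers the barrier, counted from the minimum at the reactant end of the path, by 1.1 kcal/mol.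

Now the barriers. At the geometry's own level the calculation gives a 16.1 kcal/mol barrier in electronic energy above the minimum at the reactant end of the path at B3LYP-D3(BJ)/def2-SVP in the gas phase. With the dispersion term left out it gives a 16.6 kcal/mol barrier in electronic energy above the minimum at the reactant end of the path at B3LYP/def2-SVP//B3LYP-D3(BJ)/def2-SVP in the gas phase. The remaining single points give a 15.0 kcal/mol barrier in electronic energy above the minimum at the reactant end of the path at ωB97M-V/def2-TZVP//B3LYP-D3(BJ)/def2-SVP in the gas phase.

The reaction energies are taken in the same order of levels. The calculation gives a reaction energy of -23.8 kcal/mol in electronic energy between the minima at the two ends of the path at B3LYP-D3(BJ)/def2-SVP in the gas phase. Next comes a reaction energy of -23.8 kcal/mol in electronic energy between the minima at the two ends of the path at B3LYP/def2-SVP//B3LYP-D3(BJ)/def2-SVP in the gas phase. The remaining value is a reaction energy of -32.1 kcal/mol in electronic energy between the minima at the two ends of the path at ωB97M-V/def2-TZVP//B3LYP-D3(BJ)/def2-SVP in the gas phase.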